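The drawn reaction: `C/[N:1]=[CH:6]/[CH:4]=[C:5](/c1ccc(Cl)cc1)[O:3][C:9](C)=O>>C[N:1](/[CH:6]=[CH:4]\[C:5](c1ccc(Cl)cc1)=[O:3])[C:9](C)=O`. On the left, N1 carries a methyl group and a double bond to C6. C6 links through C4 to C5, which holds the chlorophenyl ring and O3. C9 is the carbonyl carbon of the acetyl group on O3. On the right, that acetyl group sits on N1, and O3 is a ketone oxygen on C5. N1-C9 forms and O3-C9 breaks. As drawn, N1-C6 drops to a single bond and C4-C5 drops to a single bond. C6-C4 rises to a double bond, and C5-O3 rises to a double bond.

The step drawn here, read from left to right, is a 1,5-shift of an acyl group from oxygen to nitrogen.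

The forecaster reasoned that an amide-type carbonyl on nitrogen would be more stabilized than an ester on an enol oxygen. It reasoned that a conjugated aryl ketone should also be more stable than an enol acetate. It concluded that the step should release energy. For the climb, the forecaster reasoned that the reactant would have to fold until the nitrogen lone pair reached C9. That fold was expected to cost conformational energy and part of the conjugation across C6 and C4. The forecaster thought the bond to oxygen would have to break while the bond to nitrogen was still forming. It judged the imine nitrogen a moderate nucleophile and the enol oxygen a reasonably good leaving group.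

Now the numbers. What follows is electronic energy at ωB97M-V/def2-TZVP on geometries from B3LYP-D3(BJ)/def2-SVP in the gas phase wherever nothing else is named, with each barrier counted from the reactant at its lowest located minimum. The calculation gives a 10.3 kcal/mol barrier in electronic energy above the reactant at its lowest located minimum at ωB97M-V/def2-TZVP//B3LYP-D3(BJ)/def2-SVP in the gas phase. On the height of the climb, the blind forecast of 28.0 kcal/mol for the barrier in electronic energy above the reactant at its lowest located minimum at ωB97M-V/def2-TZVP//B3LYP-D3(BJ)/def2-SVP in the gas phase was 17.7 kcal/mol too high.

Zero-point energy is the next term, and with it the saddle point comes to a 10.5 kcal/mol barrier in electronic energy with zero-point energy above the reactant at its lowest located minimum at ωB97M-V/def2-TZVP//B3LYP-D3(BJ)/def2-SVP in the gas phase. Going from electronic energy to electronic energy with zero-point energy at B3LYP-D3(BJ)/def2-SVP in the gas phase moves the barrier, counted from the reactant at its lowest located minimum, by 0.3 kcal/mol, which counts as about the same. Enthalpy gives a 9.6 kcal/mol barrier in enthalpy above the reactant at its lowest located minimum at ωB97M-V/def2-TZVP//B3LYP-D3(BJ)/def2-SVP in the gas phase. Going from electronic energy to enthalpy at B3LYP-D3(BJ)/def2-SVP in the gas phase moves the barrier, counted from the reactant at its lowest located minimum, by 0.7 kcal/mol, which counts as about the same.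

The free energy of activation is the gap in free energy between the saddle point and the reactant minimum.

The harmonic treatment gives a 12.9 kcal/mol barrier in free energy (harmonic, 1 atm) above the reactant at its lowest located minimum at ωB97M-V/def2-TZVP//B3LYP-D3(BJ)/def2-SVP in the gas phase. Going from electronic energy to free energy (harmonic, 1 atm) at B3LYP-D3(BJ)/def2-SVP in the gas phase raises the barrier, counted from the reactant at its lowest located minimum, by 2.6 kcal/mol. Grimme's handling of the low modes gives a 12.0 kcal/mol barrier in free energy (low modes after Grimme, 1 atm) above the reactant at its lowest located minimum at ωB97M-V/def2-TZVP//B3LYP-D3(BJ)/def2-SVP in the gas phase. Going from electronic energy to free energy (low modes after Grimme, 1 atm) at B3LYP-D3(BJ)/def2-SVP in the gas phase raises the barrier, counted from the reactant at its lowest located minimum, by 1.7 kcal/mol. For the other standard state, the harmonic treatment has a 12.9 kcal/mol barrier in free energy (harmonic, 1 M) above the reactant at its lowest located minimum at ωB97M-V/def2-TZVP//B3LYP-D3(BJ)/def2-SVP in the gas phase, and Grimme's handling has a 12.0 kcal/mol barrier in free energy (low modes after Grimme, 1 M) above the reactant at its lowest located minimum at ωB97M-V/def2-TZVP//B3LYP-D3(BJ)/def2-SVP in the gas phase.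

Next, the same geometries at other levels. The barrier in electronic energy above the reactant at its lowest located minimum in the gas phase, always with the saddle point and the minima on both sides as optimised at B3LYP-D3(BJ)/def2-SVP, comes to 7.2 kcal/mol at B3LYP-D3(BJ)/def2-SVP, 10.8 kcal/mol at B3LYP/6-31G(d), 8.9 kcal/mol at B3LYP-D3(BJ)/6-31G(d), 9.7 kcal/mol at B3LYP-D3(BJ)/def2-TZVP and 10.3 kcal/mol at ωB97M-V/def2-TZVP. One comparison: set against B3LYP-D3(BJ)/def2-SVP, B3LYP/6-31G(d)//B3LYP-D3(BJ)/def2-SVP raises the barrier, counted from the reactant at its lowest located minimum, by 3.6 kcal/mol, both in electronic energy in the gas phase. Another: set against B3LYP-D3(BJ)/def2-SVP, B3LYP-D3(BJ)/6-31G(d)//B3LYP-D3(BJ)/def2-SVP raises the barrier, counted from the reactant at its lowest located minimum, by 1.7 kcal/mol, both in electronic energy in the gas phase. And a third: set against B3LYP-D3(BJ)/def2-SVP, B3LYP-D3(BJ)/def2-TZVP//B3LYP-D3(BJ)/def2-SVP raises the barrier, counted from the reactant at its lowest located minimum, by 2.5 kcal/mol, both in electronic energy in the gas phase.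

Now to where the step leads. The two sides have a reaction energy in electronic energy between the separate, relaxed molecules of the two sides at ωB97M-V/def2-TZVP//B3LYP-D3(BJ)/def2-SVP in the gas phase that comes to -9.8 kcal/mol. The blind forecast of -17.0 kcal/mol for the reaction energy in electronic energy between the separate, relaxed molecules of the two sides at ωB97M-V/def2-TZVP//B3LYP-D3(BJ)/def2-SVP in the gas phase was 7.2 kcal/mol too low. The path has a reaction energy in electronic energy between the minima at the two ends of the path at ωB97M-V/def2-TZVP//B3LYP-D3(BJ)/def2-SVP in the gas phase that comes to -6.4 kcal/mol. It also has a reaction energy in electronic energy between the minima at the two ends of the path at B3LYP-D3(BJ)/def2-SVP in the gas phase that comes to -6.7 kcal/mol.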